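Which bonds must the step `C[C:9](=[O:7])[CH:2]=[C:3]=[O:4].C[Si](C)(C)[C:10]#[CH:5]>>C[Si](C)(C)[c:10]1[o:7][c:9](C)[cH:2][c:3](=[O:4])[cH:5]1` make and change, and what do the molecules on its two sides carry at the reacting atoms?

As drawn, from left to right, this step is a [4+2] cycloaddition of an alpha-oxoketene with an alkyne to a 4H-pyran-4-one.

The bonds to be made are O7-C10 and C3-C5. No link between two atoms is gone on the product side, and the other changes in the drawing are changes of bond order. O7-C9 drops to a single bond, C2-C3 drops to a single bond, and C9-C2 rises to a double bond. C10-C5, a triple bond in the alkyne, is a double bond in the product. On the left stands the oxoketene `C[C:9](=[O:7])[CH:2]=[C:3]=[O:4]`: C2 carries a hydrogen and joins the ketene carbon C3, which bears O4, to the carbonyl carbon C9, which bears O7 and a methyl group. Beside it stands the alkyne `[CH:5]#[C:10][Si](C)(C)C`, with a hydrogen on C5 and a trimethylsilyl group on C10. On the right stands one molecule, `C[c:9]1[cH:2][c:3](=[O:4])[cH:5][c:10]([Si](C)(C)C)[o:7]1`, a six-membered ring of O7, C9, C2, C3, C5 and C10. In it O7 is the ring oxygen between C9 and C10, and C3 is a ring carbonyl carbon with O4 outside the ring.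

The comparison is of electronic energies in the gas phase; both levels are run on one set of geometries, from B3LYP-D3(BJ)/def2-SVP; each reaction energy is taken between the separate, relaxed molecules of the two sides. For this step the calculation gives a reaction energy of -49.5 kcal/mol at B3LYP/def2-SVP and of -56.6 kcal/mol at B3LYP-D3(BJ)/def2-SVP; the shift is -7.1 kcal/mol. Within the class, over 277 counted steps, shifts run from -7.2 kcal/mol to -4.8 kcal/mol in eight cases of ten, with a median of -6.0 kcal/mol; this step, one of those counted, lies inside that span. With a further step of this class in hand, take 6.0 kcal/mol off its reaction energy at B3LYP/def2-SVP to estimate the one at B3LYP-D3(BJ)/def2-SVP, usually to within 1.2 kcal/mol, that span's farthest reach from its median; what the margin covers is the shift's spread among the counted steps, not the error of either level. Worked on this step, -49.5 kcal/mol less 6.0 kcal/mol makes -55.5 kcal/mol; at B3LYP-D3(BJ)/def2-SVP the calculation gives -56.6 kcal/mol; the two values lie 1.1 kcal/mol apart, inside the margin.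

How often such an estimate holds was counted on some computed cases of the class; for further cases it may hold less often.

With the geometries unchanged, a better level, ωB97M-V/def2-TZVP, gives this step a reaction energy of -49.1 kcal/mol.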